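The reaction `C[SiH:9](C)[O:8]/[C:3](C(F)(F)F)=[CH:1]\[C:4](CC#N)=[O:5]>>C[SiH:9](C)[O:5]/[C:4](CC#N)=[CH:1]\[C:3](C(F)(F)F)=[O:8]` makes one bond and breaks one bond: O5-Si9 forms and O8-Si9 breaks. In the reactant, Si9 carries one hydrogen and two methyl groups and is attached to the rest of the molecule through O8 alone. That oxygen stands on C3, which also bears the trifluoromethyl group and is doubly bonded to C1. C1 carries a hydrogen and is joined to C4, a carbonyl carbon with O5 as its oxygen and a cyanomethyl group as its other substituent. Read along the connections, O8, C3, C1, C4 and O5 make a chain of five atoms, with silicon at one end and a carbonyl oxygen at the other. The C1-C3 double bond is drawn with O8 and C4 on the same side.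

Silicon is the one atom that changes its neighbours, and its passage from one end of the chain to the other leaves the valences of the chain to be rearranged. An oxygen bearing silicon has a single bond to its carbon, and an oxygen without silicon has a double bond to its carbon. The double bonds of the chain exchange places: the reactant has them at C1-C3 and O5-C4, the product at C4-C1 and C3-O8. In the product `C[SiH:9](C)[O:5]/[C:4](=[CH:1]\[C:3](=[O:8])C(F)(F)F)CC#N`, O5 bears silicon on C4, the carbon with the cyanomethyl group, and C3, the carbon with the trifluoromethyl group, is the carbonyl carbon. The two ends of the path are thus isomers and distinct compounds. The drawings give connectivity alone: they name the bonds that differ between these ends and leave their timing open. Between the two minima the calculation has one step with one saddle point.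

No structure was relaxed in a solvent: each number there rests on single points at the gas-phase geometries and is set against the gas phase; energies are electronic, at B3LYP-D3(BJ)/def2-SVP, the barrier counted from the minimum at the reactant end of the path; 0.5 kcal/mol or less counts as about the same. For the transfer of Si9 from O8 to O5 the calculation has a barrier of 10.3 kcal/mol in the gas phase. Acetonitrile lowers the barrier by 0.4 kcal/mol in the conductor-like model and lowers it by 0.6 kcal/mol in SMD: the first counts as about the same as in the gas phase. Toluene lowers the barrier by 0.2 kcal/mol in the conductor-like model and lowers it by 0.1 kcal/mol in SMD: both count as about the same as in the gas phase. Acetonitrile and toluene leave the barrier about where the other does, 0.2 kcal/mol apart, both in the conductor-like model. By charge is meant the IAO charge. The labelled atoms are, as drawn, the silicon Si9, the oxygens O5 and O8 and the carbons C1, C3 and C4; at them O5-Si9 forms, O8-Si9 breaks, C4-C1 and C3-O8 rise to double bonds, and O5-C4 and C1-C3 drop to single bonds. Signs aside, the labelled atoms bear about as much charge at the transition state as at the reactant end of the path. Of every 100 steps computed alike whose labelled atoms bear about as much charge, signs aside, at the transition state, acetonitrile in the conductor-like model lowers the barrier in 46, leaves it about the same in 36 and raises it in 18: this step is one of the 36 with about the same barrier; in SMD acetonitrile lowers this step's barrier.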